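`CC(C)[C:4](C)=[C:5]=O.CC(C)[CH:7]=[O:6]>>CC(C)[C@@:4]1(C)[C:5](=O)[O:6][C@@H:7]1C(C)C`

`CC(C)[C:4](C)=[C:5]=O.COC[CH:7]=[O:6]>>COC[C@@H:7]1[C@@:4](C)(C(C)C)[C:5](=O)[O:6]1`

The pair shown is made of two reactions of a single class: from left to right as drawn, a [2+2] cycloaddition of a ketene with a carbonyl compound to a beta-lactone each time.

A single group separates the two structures: C7 bears an isopropyl group in the isopropyl member and a methoxymethyl group in the methoxymethyl member. On the left-hand side of each reaction stand two separate molecules: the ketene common to both members, whose C4 carries a methyl and an isopropyl group and is double-bonded to C5, and an aldehyde with its carbonyl double bond between C7 and O6. On the right-hand side stands one molecule, the beta-lactone, with a four-membered ring of C4, C5, O6 and C7. The right-hand side has two bonds that the left-hand side lacks: C4-C7 forms, and C5-O6 forms. The two double bonds are gone: C4-C5 drops to a single bond, and C7-O6 drops to a single bond. The changed group sits directly on C7, an atom whose bonds change, on both sides: on the left on the carbonyl carbon of the aldehyde, on the right on the ring carbon bonded to C4 and O6. In the methoxymethyl member, the ether oxygen of that group stands one carbon away from C7.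

For both members the reaction energy is taken between the separate, relaxed molecules of the two sides, right-hand side less left-hand side; structures are not part of the comparison: reactants and products are those of B3LYP-D3(BJ)/def2-SVP, and so are the harmonic frequencies; the level B3LYP-D3(BJ)/def2-SVP and the gas phase are common to the four reaction energies; lower means further towards the negative; at 1.0 kcal/mol or less apart, two reaction energies are too close to call; each free energy is that of ideal gases at 1 atm and 298.15 K; a product that is one molecule has less free motion than the two reactants had, and only the free energy counts that loss of entropy.

For the reaction energy in electronic energy the calculation returns -35.0 kcal/mol for the isopropyl member and -36.4 kcal/mol for the methoxymethyl member: the methoxymethyl member is lower in reaction energy by 1.4 kcal/mol.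

The isopropyl member's reaction energy in free energy amounts to -15.5 kcal/mol, the methoxymethyl member's to -17.6 kcal/mol: the methoxymethyl member is lower in reaction energy by 2.1 kcal/mol.

On paper, the methoxymethyl member's reaction forwards and the isopropyl member's backwards add up to an exchange, whose energy is the methoxymethyl member's reaction energy less the isopropyl member's.

The shifts from electronic energy to free energy are +19.5 kcal/mol (the isopropyl member) and +18.8 kcal/mol (the methoxymethyl member); the difference was -1.4 kcal/mol and becomes -2.1 kcal/mol: a change of 0.7 kcal/mol.

The count for this class covers 461 pairs built from 357 reactions: the median sizes are 18.1 kcal/mol for the shift of a reaction energy and 0.3 kcal/mol for the change of a difference; in eight pairs out of ten the change stays at 0.7 kcal/mol or less; for the 393 pairs that can be ranked in electronic energy, the ranking in free energy is the same in 378, reversed in none and too close to call in 15; that count includes this pair.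

Given a further pair from this class, the difference in electronic energy is kept as the estimate in free energy, with 0.7 kcal/mol either way covering eight cases out of ten; the lower member stays the lower in 378 of 393 pairs that can be ranked; the 0.3 kcal/mol of a difference compares with 18.1 kcal/mol for a reaction energy on its own: at least double; what is measured is the change of the kind of energy, not the error of the harmonic treatment.

Held against that rule, this pair's difference changes by 0.7 kcal/mol, within the rule's 0.7 kcal/mol; the ranking is the same both times: the methoxymethyl member lies lower in electronic energy and in free energy.

How often such an estimate holds was counted on some computed cases of the class; for further cases it may hold less often.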